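`CC[C@H:7](C[Si](C)(C)C)[C:4](=O)[N:6]=[N+:3]=[N-:2]`

Bonds to make or break, by label: C7-N6, C7-C4 and N6-N3, in `CC[C@H:7](C[Si](C)(C)C)[C:4](=O)[N:6]=[N+:3]=[N-:2]>>CC[C@H:7](C[Si](C)(C)C)[N:6]=[C:4]=O.[N:3]#[N:2]`. As drawn, from left to right, this step is a Curtius rearrangement. Left side, one molecule: an acyl azide. Its carbonyl carbon C4 carries the oxygen, C7 and the azide chain N6, N3, N2, drawn with a formal plus on N3 and a formal minus on N2. Right side, two molecules: an isocyanate and dinitrogen, the dinitrogen made of N3 and N2 alone, with no formal charge on either atom. New on the product side: C7-N6. Gone: C7-C4 and N6-N3. C7 passes from C4 to N6, and N6 lets go of N3. C7 is a stereocentre as drawn and bears a hydrogen, an ethyl group and a methylene group carrying the trimethylsilyl group. C4-N6 rises to a double bond. C4 ends up with two neighbours, the oxygen and N6, each joined to it by a double bond. N6 has C4 and C7 as neighbours, and it is the one nitrogen left in the isocyanate. N3-N2, drawn double in the azide chain, stands as a triple bond in dinitrogen. The geometries come from B3LYP-D3(BJ)/def2-SVP and stay the same at both levels; all energies are electronic energies in the gas phase; reaction energies are differences between the separate, relaxed molecules of the two sides. For this step the calculation gives a reaction energy of -44.4 kcal/mol at B3LYP-D3(BJ)/def2-SVP and of -49.4 kcal/mol at B3LYP-D3(BJ)/def2-TZVP; that is a shift of -5.0 kcal/mol. For this class (224 counted steps), the median shift is -4.8 kcal/mol, with eight of ten between -5.4 kcal/mol and -4.5 kcal/mol; this step is among those counted and lies inside that span. For a further step of this class, its reaction energy at B3LYP-D3(BJ)/def2-SVP less 4.8 kcal/mol stands for the one at B3LYP-D3(BJ)/def2-TZVP, allowing 0.6 kcal/mol, that span's farthest reach from its median; that margin is on the change of level alone. This step by the rule: -44.4 kcal/mol less 4.8 kcal/mol comes to -49.2 kcal/mol; at B3LYP-D3(BJ)/def2-TZVP the calculation gives -49.4 kcal/mol; the difference, 0.2 kcal/mol, is inside the margin.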